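`C[Se@@:9](=[O:6])[CH2:3][CH2:5]C(F)(F)F`

Take H5-O6, H5-C5 and C3-Se9: what becomes of these three bonds in `C[Se@@:9](=[O:6])[CH2:3][CH2:5]C(F)(F)F>>C[Se:9][OH:6].FC(F)(F)[CH:5]=[CH2:3]`? As drawn, from left to right, this step is a selenoxide syn elimination. What do you start from? The reactant is a selenoxide: Se9 carries a methyl group, a double bond to O6 and the chain through C3, and it is drawn with a defined configuration. C3 is a methylene carbon joined to C5, and C5 carries two hydrogens, H5 among them, and a trifluoromethyl group. What stands on the other side? You find two molecules. In one, Se9 lies between the methyl group and O6, and O6 bears the former H5. The other is an alkene, with C3 as its methylene end and the trifluoromethyl group on C5. H5 passes from C5 to O6: H5-O6 forms, and H5-C5 and C3-Se9 break. C5-C3 rises to a double bond, and Se9-O6 drops to a single bond. All energies are electronic energies in the gas phase; reaction energies are differences between the separate, relaxed molecules of the two sides; the geometries come from B3LYP-D3(BJ)/def2-SVP and stay the same at both levels. This step's reaction energy is -0.1 kcal/mol at B3LYP/def2-SVP and 6.0 kcal/mol at B3LYP-D3(BJ)/def2-SVP; the shift is +6.1 kcal/mol; so the reaction energy changes sign with the level. For this class (99 counted steps), the median shift is +8.2 kcal/mol, with eight of ten between +6.4 kcal/mol and +11.7 kcal/mol; among those counted, this step lies under that span. Given a further step of the class, add 8.2 kcal/mol to the value at B3LYP/def2-SVP, and the result estimates its reaction energy at B3LYP-D3(BJ)/def2-SVP, with a margin of 3.5 kcal/mol (how far the span above reaches from its median); that margin is on the change of level alone. Worked on this step, -0.1 kcal/mol plus 8.2 kcal/mol makes 8.1 kcal/mol, where B3LYP-D3(BJ)/def2-SVP gives 6.0 kcal/mol; 2.1 kcal/mol apart, inside the margin; since the margin is the span's longer side, a step beyond the end nearer the median can still lie inside it.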